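`N#[C:4][C@H:6](N)[C:3](N)=[O:9]`

Begin with the ring of atoms in which the bonds change: at the saddle point of this step, C3, C4, C6 and O9 form a ring of four atoms, and you find all four labelled in the reaction as drawn, `N#[C:4][C@H:6](N)[C:3](N)=[O:9]>>N#[C:4][O:9]/[C:3](N)=[CH:6]/N`. A carbon-oxygen bond forms, a carbon-carbon bond breaks, a carbon-carbon single bond becomes a double bond and a carbon-oxygen double bond becomes a single bond: this step and the other members of its class, steps that start from one molecule, taken from two public data sets and computed anew, share this pattern of bonds. For the class it counts which bonds change and which of them share an atom, nothing else in the molecule; no member has more than 10 non-hydrogen atoms.

What do you have on the left? You have an open chain built around C6, which is drawn as a stereocentre. C6 bears one hydrogen, an amino group, the cyano group through its carbon C4, and the carbonyl carbon C3. C3 carries a second amino group and a double bond to O9, and that makes the reactant a primary amide. What do you have on the right? You have one molecule again, an isomer of the first, with the same seven non-hydrogen atoms.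

Which bonds change, then? C6-C4 breaks, and C4-O9 forms. C6-C3 rises to a double bond, and C3-O9 drops to a single bond. What is new in the product? It is an enol whose oxygen bears the cyano group: O9 now links C3 and C4 by two single bonds. C3 bears O9, its amino group and the double bond to C6. C6 bears its hydrogen, its amino group and that same double bond, and it is a stereocentre no longer.

Both barriers count from the minimum at the reactant end of the path, at B3LYP-D3(BJ)/def2-SVP, with geometries and harmonic frequencies of that level, as an ideal gas at 298.15 K and 1 atm; in this class one molecule passes through the saddle point. From electronic to Gibbs free energy a barrier adds three changes: zero-point energy, thermal enthalpy, and entropy times minus the temperature. This step's barrier goes from 79.8 kcal/mol in electronic energy to 78.4 kcal/mol in free energy: by -1.4 kcal/mol. -1.8 kcal/mol is the median correction over 244 of the class's steps, and -3.2 kcal/mol to -0.4 kcal/mol holds four in five of them; the step told here lies inside that range. With 1.8 kcal/mol taken off, the electronic barrier met the barrier in free energy within 1.4 kcal/mol in at least four of five counted steps; the same serves for a further step of the class. Here: 78.0 kcal/mol with the median correction, 78.4 kcal/mol by the calculation: 0.4 kcal/mol apart, inside the margin.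

How often such an estimate holds was counted on some computed cases of the class; for further cases it may hold less often.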